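The bonds to be made and broken are read from the labelled reaction `COC(=O)[C:3](/[CH:1]=[N:4]/C(C)C)=[N+:5]=[N-:9]>>COC(=O)[c:3]1[cH:1][n:4](C(C)C)[n:9][n:5]1`. The step drawn here, read from left to right, is a ring closure of an alpha-diazoimine to a 1,2,3-triazole. One bond has to be made, N4-N9, and the drawing breaks none. In the reactant, C3 bears the methyl ester group, the diazo group and C1. The diazo group is attached through N5, its central nitrogen, which carries the formal positive charge, and it ends in N9, which carries the formal negative charge. C1 bears one hydrogen and is double-bonded to N4, the imine nitrogen, and N4 bears the isopropyl group. As drawn, C3 and the isopropyl group stand trans across the C1 to N4 double bond. The new N4-N9 bond closes a five-membered ring of C3, C1, N4, N9 and N5. In the same step, C1-C3 rises to a double bond, and N4-C1 and C3-N5 each drop to a single bond. In the neutral product, N4 bears C1, N9 and the isopropyl group, and the formal charges of the diazo group are gone. The geometries come from B3LYP-D3(BJ)/def2-SVP; the barriers, electronic energies in the gas phase, count from the reactant at its lowest located minimum. From B3LYP/def2-SVP to B3LYP-D3(BJ)/def2-SVP this step's barrier goes from 7.7 kcal/mol to 7.1 kcal/mol: by -0.6 kcal/mol. Eight of ten of the 80 steps of its class computed alike show a move between -1.1 kcal/mol and +0.1 kcal/mol, with a median of -0.6 kcal/mol: this step lies inside that span. Here the allowance outweighs the class's median move, -0.6 kcal/mol; the barrier at B3LYP-D3(BJ)/def2-SVP of a next step computed alike is estimated by its barrier at B3LYP/def2-SVP with the class's median added, give or take 0.7 kcal/mol: the sum lay that near in eight of ten or more of the steps counted. Taken as it is, this step's barrier at B3LYP/def2-SVP misses the one at B3LYP-D3(BJ)/def2-SVP by 0.6 kcal/mol; adding the median gives 7.1 kcal/mol and leaves 0.0 kcal/mol: within the allowance. This step belongs to the 80 steps counted.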